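`O=[C:1]1[CH:8]=[CH:6][C@@:5]1(F)C(F)(F)F`

What does exchanging the trifluoromethyl group on C5 of `O=[C:1]1[CH:8]=[CH:6][C@@:5]1(F)C(F)(F)F` for the ethyl group of `CC[C@]1(F)C=CC1=O` do to the barrier of the ring opening?

Both reactants are four-membered rings built from C1, C8, C6 and C5. C1 carries the carbonyl oxygen, and C5 carries a fluorine and the varied group. C5 is bonded to C1 and to C6, while C8 and C6 are the two ring carbons joined by the double bond. In each member C1-C5 breaks, C1-C8 rises to a double bond, C6-C5 rises to a double bond, and C8-C6 drops to a single bond. The products are `O=[C:1]=[CH:8]/[CH:6]=[C:5](/F)C(F)(F)F` and `CC/[C:5](F)=[CH:6]\[CH:8]=[C:1]=O`, with C1 as the central carbon of a ketene. The varied group sits directly on C5, an atom that loses a bond.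

The forecaster reasoned that positive character would build up on C5 during the stretch of C1-C5. It reasoned that groups pushing density onto C5 would ease the opening, and that groups pulling density away would make it harder. It expected the ethyl group to be compatible with that charge as a mild donor. It thought the trifluoromethyl group would drain density from C5 and fight the polarization. The forecaster concluded that the ethyl member would have the lower barrier, and it guessed the size of the gap.

Barriers are counted from the reactant at its lowest located minimum; unless something else is named they are given in electronic energy, in the gas phase, at ωB97M-V/def2-TZVP//B3LYP-D3(BJ)/def2-SVP. The blind forecast that the ethyl member would have the lower barrier does not hold: the barrier in electronic energy above the reactant at its lowest located minimum at ωB97M-V/def2-TZVP//B3LYP-D3(BJ)/def2-SVP in the gas phase for the trifluoromethyl member, 26.4 kcal/mol, is lower than that for the ethyl member, 28.7 kcal/mol. On the margin between the two, the blind forecast of 2.5 kcal/mol for the gap by which the ethyl member would lie below the other, both barriers taken in electronic energy above the reactant at its lowest located minimum at ωB97M-V/def2-TZVP//B3LYP-D3(BJ)/def2-SVP in the gas phase, came out 4.8 kcal/mol too large. In the calculation, the barrier in electronic energy above the reactant at its lowest located minimum at ωB97M-V/def2-TZVP//B3LYP-D3(BJ)/def2-SVP in the gas phase of the trifluoromethyl member lies 2.3 kcal/mol below that of the ethyl member.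

Now the two transition states. The bond orders are of Wiberg's kind, in the IAO basis, at B3LYP-D3(BJ)/def2-SVP. The bond to ask about is C1-C5, the one that ends on the atom carrying the varied group. How far has it come at each saddle point? C1-C5 stands at 64% of its change in bond order at the transition state of the trifluoromethyl member, and C1-C5 stands at 59% of its change in bond order at the transition state of the ethyl member. Where does each saddle point stand on its path? The transition state of the trifluoromethyl member is late, and the transition state of the ethyl member is central.

And where does the step end? For the two ring openings, the reaction energy in electronic energy between the separate, relaxed molecules of the two sides at ωB97M-V/def2-TZVP//B3LYP-D3(BJ)/def2-SVP in the gas phase for the ethyl member, -2.9 kcal/mol, and that for the trifluoromethyl member, -2.3 kcal/mol, are about the same.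

Finally, the barrier in electronic energy above the reactant at its lowest located minimum at B3LYP-D3(BJ)/def2-SVP in the gas phase for the trifluoromethyl member, 22.6 kcal/mol, is lower than that for the ethyl member, 25.1 kcal/mol.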